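`C/[N+:6]([CH2-:1])=[CH:4]\[C:8](C)=O.c1coc([C:3]#[CH:2])n1`

Two bonds have to be made, C4-C2 and C1-C3, and none is drawn as breaking: `C/[N+:6]([CH2-:1])=[CH:4]\[C:8](C)=O.c1coc([C:3]#[CH:2])n1>>C[N:6]1[CH2:1][C:3](c2ncco2)=[CH:2][C@@H:4]1[C:8](C)=O`. Take nothing in that line on trust; read it atom by atom. On the left, `C/[N+:6]([CH2-:1])=[CH:4]\[C:8](C)=O` holds C1 as a methylene carbon with a formal negative charge, bonded to N6, which bears a formal positive charge and a methyl group. N6 is doubly bonded to C4, and C4 carries the acetyl group through C8. The partner `c1coc([C:3]#[CH:2])n1` is a terminal alkyne: C2 carries the hydrogen, C3 carries the oxazole ring, and C2-C3 is drawn as a triple bond. On the right, `C[N:6]1[CH2:1][C:3](c2ncco2)=[CH:2][C@@H:4]1[C:8](C)=O` has C1 bonded to C3 and C4 bonded to C2, with C2-C3 drawn double and N6-C4 drawn single. That product holds a five-membered ring with one nitrogen in it.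

The step drawn here, read from left to right, is a 1,3-dipolar cycloaddition of an azomethine ylide to an alkyne.

What the drawing leaves open has to come from the calculation. The setting, unless another is named: electronic energy, B3LYP-D3(BJ)/def2-SVP, the gas phase, with a barrier measured from the complex of the two partners. Bond orders are Wiberg bond orders in the IAO basis. The path has a single stage.

Begin with the atoms that must meet: C4 and C2, C1 and C3. How far apart do they stand at a point on the climb? 25% of the way along the stretch of the path in which the bonds change, the electronic energy at B3LYP-D3(BJ)/def2-SVP in the gas phase lies 4.8 kcal/mol above the complex of the two partners; C4-C2 measures 2.57 Å (bond order 0.15), C1-C3 measures 2.51 Å (0.15).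

The summit comes next. Where does the transition state lie? The transition state is reached at 33% of the stretch of the path in which the bonds change. How high does it stand? The calculation finds a barrier that comes to 5.1 kcal/mol above the complex of the two partners, in electronic energy at B3LYP-D3(BJ)/def2-SVP in the gas phase. Beside it stands a barrier that comes to 6.3 kcal/mol above the complex of the two partners, in electronic energy at ωB97M-V/def2-TZVP//B3LYP-D3(BJ)/def2-SVP in the gas phase.

Is a position along the path the same thing as progress in the bonds? Count the bond orders of C4-C2 and C1-C3 instead: how much of their change is made at the transition state? The two forming bonds have made 21% of their change in bond order at the transition state, on average: by that measure (under 40% early, over 60% late) it is early; where it lies on the way, in per cent of the stretch, is another measure.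

Now test the drawing's claim itself. Are C4 and C2, and C1 and C3, bonded at the close of the stretch? 98% of the way along the stretch of the path in which the bonds change, the electronic energy at B3LYP-D3(BJ)/def2-SVP in the gas phase lies 45.2 kcal/mol below the complex of the two partners; C4-C2 measures 1.62 Å (bond order 0.94), C1-C3 measures 1.55 Å (0.96). The path goes on beyond the point at 98% of that stretch: the energy there is still 21.2 kcal/mol above the minimum at the product end of the path. The calculation gives a reaction energy that comes to -66.4 kcal/mol between the minima at the two ends of the path, in electronic energy at B3LYP-D3(BJ)/def2-SVP in the gas phase.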